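`COC(=O)[CH:1]=[N+:9]=[N-:2].C[C:5](C)=[S:7]`

The new bonds C1-S7 and N2-C5 have to form in `COC(=O)[CH:1]=[N+:9]=[N-:2].C[C:5](C)=[S:7]>>COC(=O)[C@@H:1]1[N:9]=[N:2][C:5](C)(C)[S:7]1`, and no bond has to break outright. As drawn, from left to right, this step is a 1,3-dipolar cycloaddition of a diazo compound to a thiocarbonyl group.

What are the two molecules? `COC(=O)[CH:1]=[N+:9]=[N-:2]` is methyl diazoacetate: C1 carries one hydrogen and the methyl ester group and is doubly bonded to N9, which is doubly bonded to the terminal nitrogen N2. N9 bears the formal positive charge and N2 the formal negative charge. `C[C:5](C)=[S:7]` is thioacetone, with S7 doubly bonded to C5 and two methyl groups on C5.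

Which drawn double bonds give way? C1-N9 drops to a single bond, and S7-C5 drops to a single bond.

What is new in the product? `COC(=O)[C@@H:1]1[N:9]=[N:2][C:5](C)(C)[S:7]1` has a five-membered ring made up of C1, N9, N2, C5 and S7. N9 and N2 carry no formal charge, C1 now bears S7 beside its hydrogen and ester group, and C5 bears N2 and S7 beside its methyl groups.

Electronic energies in the gas phase, barriers from the separated molecules; both levels on geometries from B3LYP-D3(BJ)/def2-SVP. 6.0 kcal/mol at B3LYP-D3(BJ)/def2-SVP, 9.5 kcal/mol at B3LYP-D3(BJ)/def2-TZVP: this step's barrier moves by +3.5 kcal/mol between the two. The median move among 47 steps of its class computed alike is +3.5 kcal/mol; eight of ten moves range from +2.3 kcal/mol to +4.1 kcal/mol: this step lies inside that span. What carries over to a next step computed alike is the barrier at B3LYP-D3(BJ)/def2-SVP plus the class's median, with an allowance of 1.2 kcal/mol, as an estimate of the barrier at B3LYP-D3(BJ)/def2-TZVP: in eight of ten cases or more a counted step stayed within the allowance. With nothing added this step's barriers at B3LYP-D3(BJ)/def2-SVP and at B3LYP-D3(BJ)/def2-TZVP lie 3.5 kcal/mol apart; adding the median gives 9.5 kcal/mol and leaves 0.0 kcal/mol: within the allowance. This step belongs to the 47 steps counted.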